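The bonds to be made and broken lie between the labelled atoms of `[CH:2]#[N+:8][CH2-:6].C/[CH:5]=[N:3]/c1ccc([N+](=O)[O-])cc1>>C[C@@H:5]1[CH:2]=[N:8][CH2:6][N:3]1c1ccc([N+](=O)[O-])cc1`. As drawn, from left to right, this step is a 1,3-dipolar cycloaddition of a nitrile ylide to an imine. Two new bonds form: C2-C5 joins the terminal carbon of the ylide to the imine carbon, and C6-N3 joins the methylene end of the ylide to the imine nitrogen. Nothing breaks outright in the drawing, and every atom of both molecules stands in the product. C5-N3 drops to a single bond. N8-C6 is drawn as a single bond on both sides of the arrow. The ylide is a chain of three heavy atoms, C2, N8 and C6. C2 carries one hydrogen and is drawn with a triple bond to N8. N8 bears the formal positive charge, and C6, a methylene carbon, bears the formal negative charge. In the imine, C5 carries a methyl group and one hydrogen and is drawn with a double bond to N3. N3 carries a benzene ring directly, and that ring holds a nitro group para to the nitrogen. In the product these atoms stand in a five-membered ring, in the order C5, C2, N8, C6, N3, closed by the bond from N3 back to C5. C2 keeps its hydrogen and is drawn with a double bond to N8. C6 is a methylene carbon between N8 and N3, and the drawn product carries no formal charge at either N8 or C6. N3 has three single bonds, to C5, to C6 and to the benzene ring. C5 has four different neighbours, the methyl group, a hydrogen, C2 and N3, and it is drawn as a stereocentre of one configuration. The nitro group lies outside the ring of five and keeps its drawn charges. At the reacting atoms, then, the ylide bears hydrogens alone on its two carbons, and both substituents of the step sit on the imine: the methyl group on C5 and the nitrophenyl group on N3. How far a bond has come means the share that it has made of its change in Wiberg bond order between the path's two ends; energies are electronic, at B3LYP-D3(BJ)/def2-SVP, in the gas phase, counted from the complex of the two partners. The barrier comes to 7.7 kcal/mol, the reaction energy to -58.9 kcal/mol. At the saddle point C2-C5 measures 2.11 Å (bond order 0.38) and C6-N3 measures 2.60 Å (bond order 0.15). At the saddle point the two forming bonds have come 27% of their way on the mean; its class, 31 steps computed alike, has a median of 26%, with eight of ten from 25% to 27%: this step lies at the upper edge of that span, within a point of its end. Up to a reaction energy of -57.1 kcal/mol, their median, these steps make up the more downhill half, with saddle points at a median of 26%; the other half at 27%: within a point of each other: in this class the two halves do not part; this step is of the more downhill half. Its class beside two others computed alike, in the order of their median reaction energies; each gives that median and the median of how far the bonds have come at the saddle points: this step's class, 31 steps: -57.1 kcal/mol, 26%; a 1,3-dipolar cycloaddition of a nitrile oxide to an alkene, 1,479 steps: -34.6 kcal/mol, 26%; a five-centre loss of nitrous acid from a nitroalkane, 37 steps: +18.9 kcal/mol, 61%. In this step's class the bonds have come within one point of the class's median in eight of ten or more of the steps: so much to allow for on a next step of the class. At the more reliable ωB97M-V/def2-TZVP the median reaction energy for the 1,3-dipolar cycloaddition of a nitrile oxide to an alkene would be about -45 kcal/mol in place of -34.6 kcal/mol.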